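Let us put the step on the board: `[OH:1][C@](C)(c1nc(-c2ccccc2)no1)CSc1ccc(F)cc1.c1[n+:3](ccn1C)[C:9](=O)C.CC([C:7](=O)[O-:6])C>>c1(F)ccc(SC[C@@]([O:1][C:9](C)=O)(C)c2nc(-c3ccccc3)no2)cc1.[OH:6][C:7](=O)C(C)C.c1[n:3]cn(C)c1`.

The forecaster pictured the partners in the gas phase as a tight ion pair with the carboxylate between the hydroxyl group and the charged ring. It reasoned that such a stabilised pair would have to be partly reorganised, and that this would raise the barrier. The forecaster argued that the fully substituted carbon bearing O1 would also hamper the approach to C9. It thought the electron-poor oxadiazole ring would weaken the nucleophilicity of O1 and that the same ring would make the hydroxyl proton easier to remove. Against all this the forecaster judged the acetyl methylimidazolium a very active acyl donor. It judged the carboxylate a strong base in the gas phase. From that balance it guessed a value for the barrier.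

The forecaster reasoned that the neutral imidazole would be an excellent leaving group. It concluded that a long-lived tetrahedral intermediate would be unlikely and that the changes around C9 should be essentially concerted. The new bond O1-C9 should be fairly well advanced at the saddle point. The bond C9-N3 should be clearly stretched there because the cationic ring should depart readily as alkoxide character develops.

Now let us look at what the drawing itself fixes. In the reactants O1 carries H1, and C9 is bonded to N3 of the positively charged ring. In the products O1 is bonded to C9, the former H1 is bonded to O6, and the methylimidazole is neutral.

The drawing shows an acyl transfer from an acyl imidazolium ion to an alcohol, with a carboxylate taking the proton.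

Both geometries and energies stem from OrbMol v2, which is a neural network potential. The potential aims to copy ωB97M-V in def2-TZVPD. Electronic energies were corrected by a small network trained on related steps at the potential's target DFT level.

The scale is gas-phase electronic energy, from the minimum on the reactant side; at the start of the path the molecules form one complex.

How high is the step? It faces a 12.1 kcal/mol barrier; the blind guess of 13.0 kcal/mol for the barrier ended up 0.9 kcal/mol too high. Across the whole step we have a reaction energy of -12.0 kcal/mol, from the first minimum to the last, with the products still together as one complex. One arrangement and conformer of the partners was followed, and a lower one may exist.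

We turn to the bonds. Bond orders are of Wiberg's kind, from GFN2-xTB.

The proton comes next. The reactants have O1-H1 measuring 0.99 Å at the start of the path, and the saddle point has O1-H1 at 1.56 Å in the transition state. That same structure shows a bond order of 0.12 for O1-H1. On the carboxylate side we write down H1-O6 measuring 1.02 Å in the transition state and a bond order of 0.71 for H1-O6, and beside them a bond order of 1.23 for C7-O6. The product has H1-O6 at 0.97 Å at the end of the path.

What about the new bond at the acetyl carbon? The product has O1-C9 of length 1.36 Å at the product end. The saddle point shows a bond order of 0.44 for O1-C9 in the transition structure and O1-C9 measuring 1.83 Å in the transition structure. The guess of 1.70 Å for O1-C9 ended up 0.13 Å too short.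

That leaves the bond to the ring. The reactants have a C9-N3 separation of 1.45 Å at the start of the path. At the transition state we find a bond order of 0.79 for C9-N3 at the transition state and C9-N3 measuring 1.54 Å in the transition structure. The guess of 1.80 Å for C9-N3 lay 0.26 Å too long. Zero-point energy is missing from the electronic energies, and a hydrogen moves in this step. At the end of this path the imidazole has left the carbon; a shallow tetrahedral adduct on the way is not ruled out at the reference level.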